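Five atoms make up the ring in which the bonds change in `C/[CH:8]=[N+:1](/C)[O-:5].CCN(C)[C:2]#[N:4]>>CCN(C)[C:2]1=[N:4][C@@H:8](C)[N:1](C)[O:5]1`: C8, N1 and O5 belong to the nitrone, C2 and N4 to the cyanamide. The nitrone is a neutral molecule drawn with formal charges: N1 carries the positive charge and O5, singly bonded to N1, the negative one. C8 is doubly bonded to N1 and bears a methyl group and one hydrogen, and N1 bears another methyl group. In the cyanamide, C2 and N4 are the two atoms of the cyano group, joined by a triple bond. C2 is attached to an amino nitrogen that bears a methyl group and an ethyl group, and N4 has no substituent. In the reaction, C8-N4 forms at the carbon end of the nitrone and O5-C2 forms at its oxygen end. C8-N1 drops to a single bond, and N4-C2 goes from a triple to a double bond. The product is an uncharged five-membered ring in which C8 now bears four single bonds as a stereocentre and C2 now bears O5.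

A card (a summary in numbers, counted over reactions of one class) of this reaction's class rests on 32 reactions that we have computed ourselves; each is, as drawn, a 1,3-dipolar cycloaddition of a nitrone to a nitrile; they all pair a nitrone with a cyanoformate ester, a carbamoyl cyanide, a sulfonyl cyanide or an N,N-disubstituted cyanamide. The setting: electronic energy, ωB97M-V/def2-TZVP//B3LYP-D3(BJ)/def2-SVP, the gas phase; a barrier is measured from the separated molecules. With 7.8 kcal/mol as their median, eight of ten of the card's barriers fall between 3.2 kcal/mol and 12.9 kcal/mol. As an estimate for a member left out, the median of the others has a mean absolute error of 3.6 kcal/mol; for 19% of the members it lies within two kcal/mol. The estimate for this reaction is 7.4 kcal/mol: the median of the members beside it. The calculation on this reaction itself puts the barrier at 10.3 kcal/mol. That lies inside the span of the card's middle eight tenths. The estimate is 2.9 kcal/mol too low; this miss is smaller than the card's mean error, 3.6 kcal/mol. At the saddle point, the card has C8-N4 between 1.98 Å and 2.14 Å in eight of ten reactions and estimates 2.06 Å; calculated: 2.07 Å; the card has O5-C2 between 1.76 Å and 1.98 Å in eight of ten reactions and estimates 1.82 Å; calculated: 2.00 Å.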